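Two bonds have to be made and one broken in `[CH:5]#[CH:7].COC(=O)c1ccc([S:8][OH:6])cc1>>COC(=O)c1ccc([S@:8]([CH:7]=[CH2:5])=[O:6])cc1`: C5-H6 and C7-S8 form, and O6-H6 breaks.

Read the drawing atom by atom. On the left, H6 is bonded to O6, and O6 is bonded to S8, which carries a benzene ring with the ester group on the opposite ring carbon. C5 and C7 are the two carbons of the alkyne, each with its own hydrogen. On the right, S8 is bonded to C7, H6 has moved to C5, and O6 has stayed on S8. C5-C7 is drawn as a triple bond on the left and a double bond on the right, and O6-S8 as a single bond on the left and a double bond on the right.

The step drawn here, read from left to right, is a syn addition of a sulfenic acid to an alkyne over five centres, giving the vinyl sulfoxide.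

At which level was the geometry found? The saddle point and the minima on both sides were optimised at B3LYP-D3(BJ)/def2-SVP, and every other level here is a single point on those structures. The setting, unless another is named: electronic energy, B3LYP-D3(BJ)/def2-SVP, the gas phase, with a barrier measured from the separated molecules.

What does each other level do to the barrier, set against the geometry's own? One level shares its basis set with the optimisation. In electronic energy in the gas phase, the change from B3LYP-D3(BJ)/def2-SVP to B3LYP/def2-SVP//B3LYP-D3(BJ)/def2-SVP raises the barrier, counted from the separated molecules, by 5.0 kcal/mol. Another keeps the functional name of the optimisation and takes a different basis set. In electronic energy in the gas phase, the change from B3LYP-D3(BJ)/def2-SVP to B3LYP-D3(BJ)/def2-TZVP//B3LYP-D3(BJ)/def2-SVP moves the barrier, counted from the separated molecules, by 0.9 kcal/mol: the two values count as about the same. Two levels remain, each with another functional on that same new basis set. For the first of them, in electronic energy in the gas phase, the change from B3LYP-D3(BJ)/def2-SVP to M06-2X/def2-TZVP//B3LYP-D3(BJ)/def2-SVP raises the barrier, counted from the separated molecules, by 6.0 kcal/mol. For the second, in electronic energy in the gas phase, the change from B3LYP-D3(BJ)/def2-SVP to PBE0-D3(BJ)/def2-TZVP//B3LYP-D3(BJ)/def2-SVP lowers the barrier, counted from the separated molecules, by 2.4 kcal/mol.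

How high is the barrier itself at each level? The calculation starts the series with an 8.6 kcal/mol barrier above the separated molecules, in electronic energy at B3LYP-D3(BJ)/def2-SVP in the gas phase. Taken in the same order, the next single point yields a 13.6 kcal/mol barrier above the separated molecules, in electronic energy at B3LYP/def2-SVP//B3LYP-D3(BJ)/def2-SVP in the gas phase. After it stands a 9.5 kcal/mol barrier above the separated molecules, in electronic energy at B3LYP-D3(BJ)/def2-TZVP//B3LYP-D3(BJ)/def2-SVP in the gas phase. Then comes a 14.6 kcal/mol barrier above the separated molecules, in electronic energy at M06-2X/def2-TZVP//B3LYP-D3(BJ)/def2-SVP in the gas phase, and the series closes with a 6.2 kcal/mol barrier above the separated molecules, in electronic energy at PBE0-D3(BJ)/def2-TZVP//B3LYP-D3(BJ)/def2-SVP in the gas phase.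

One question remains, on the two ends of the step: what separates the alkyne and the sulfenic acid from the vinyl sulfoxide in energy, level by level? The computed series opens with a -25.2 kcal/mol reaction energy between the separate, relaxed molecules of the two sides, in electronic energy at B3LYP-D3(BJ)/def2-SVP in the gas phase. Next in the same order stand a -20.1 kcal/mol reaction energy between the separate, relaxed molecules of the two sides, in electronic energy at B3LYP/def2-SVP//B3LYP-D3(BJ)/def2-SVP in the gas phase and a -31.8 kcal/mol reaction energy between the separate, relaxed molecules of the two sides, in electronic energy at B3LYP-D3(BJ)/def2-TZVP//B3LYP-D3(BJ)/def2-SVP in the gas phase. The two remaining single points give a -26.9 kcal/mol reaction energy between the separate, relaxed molecules of the two sides, in electronic energy at M06-2X/def2-TZVP//B3LYP-D3(BJ)/def2-SVP in the gas phase and a -36.6 kcal/mol reaction energy between the separate, relaxed molecules of the two sides, in electronic energy at PBE0-D3(BJ)/def2-TZVP//B3LYP-D3(BJ)/def2-SVP in the gas phase.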